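`[CH2:7]=[CH:3][CH:2]=[CH2:6].NC(=O)[CH:4]=[CH2:8]`

I start with the bonds. C7-C8 forms. C6-C4 forms. These are the two new bonds between `[CH2:7]=[CH:3][CH:2]=[CH2:6]` and `NC(=O)[CH:4]=[CH2:8]`. Inside the four-carbon partner, C7-C3 drops to a single bond and C2-C6 drops to a single bond. C3-C2 rises to a double bond. In the amide partner, C8-C4 drops to a single bond. The product is `NC(=O)[C@@H:4]1[CH2:6][CH:2]=[CH:3][CH2:7][CH2:8]1`, and I count six atoms in its ring as drawn. The reacting atoms at the saddle point also make a ring of six atoms, the diene unit is s-cis, and the approach is exo.

That fixes the step. Now I want its height. How high is the barrier? From where do I count it? Which numbers does one saddle point give when the settings change? I fix a convention and keep to it: energies are given in electronic energy at ωB97M-V/def2-TZVP//B3LYP-D3(BJ)/def2-SVP in the gas phase, unless something else is named, and a barrier is counted from the separated molecules.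

With that convention, the calculation finds a 17.3 kcal/mol barrier in electronic energy above the separated molecules at ωB97M-V/def2-TZVP//B3LYP-D3(BJ)/def2-SVP in the gas phase.

Next, the starting point of the count. I move it and leave everything else alone. The same saddle point then shows an 18.6 kcal/mol barrier in electronic energy above the complex of the two partners at ωB97M-V/def2-TZVP//B3LYP-D3(BJ)/def2-SVP in the gas phase.

Now the level of theory. I leave every geometry untouched and change only the energy evaluation. Side by side, keeping the structures of the saddle point and of the minima on both sides as B3LYP-D3(BJ)/def2-SVP gave them, the barrier in electronic energy above the separated molecules in the gas phase is 11.0 kcal/mol at B3LYP-D3(BJ)/def2-SVP, 10.6 kcal/mol at B3LYP-D3(BJ)/6-31G(d), 17.0 kcal/mol at ωB97X-D/6-311+G(d,p), 15.0 kcal/mol at ωB97X-D/def2-SVP and 17.3 kcal/mol at ωB97M-V/def2-TZVP.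

I take the shifts one at a time, each against the level that made the geometries. The other small basis comes up: going from B3LYP-D3(BJ)/def2-SVP to B3LYP-D3(BJ)/6-31G(d)//B3LYP-D3(BJ)/def2-SVP, in electronic energy in the gas phase, moves the barrier, counted from the separated molecules, by 0.5 kcal/mol, which counts as about the same. I change the functional and keep the basis: going from B3LYP-D3(BJ)/def2-SVP to ωB97X-D/def2-SVP//B3LYP-D3(BJ)/def2-SVP, in electronic energy in the gas phase, raises the barrier, counted from the separated molecules, by 3.9 kcal/mol. That functional with its other basis is left: going from B3LYP-D3(BJ)/def2-SVP to ωB97X-D/6-311+G(d,p)//B3LYP-D3(BJ)/def2-SVP, in electronic energy in the gas phase, raises the barrier, counted from the separated molecules, by 5.9 kcal/mol.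

I return once to the two zeros, now at the geometry's own level, where counted from the complex of the two partners the barrier in electronic energy at B3LYP-D3(BJ)/def2-SVP in the gas phase is 2.7 kcal/mol higher than counted from the separated molecules. Keep basis-set superposition in mind: with a double-zeta basis, partners that sit close use each other's basis functions, so the complex and the saddle point both come out a few kcal/mol too low relative to the separated molecules.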